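`C[CH:7]=[C:3]=[CH2:6].O=[C:8]=[O:1]`

Two bonds have to be made, C6-C8 and O1-H7, and one has to go: C7-H7 breaks. The starting materials are the allene `C[CH:7]=[C:3]=[CH2:6]` and carbon dioxide, `O=[C:8]=[O:1]`. The product is the alkynoic acid `C[C:7]#[C:3][CH2:6][C:8](=O)[OH:1]`.

Reading the drawn structures, C6 is the methylene end of the allene and C8 is the carbon of carbon dioxide. H7 sits on C7, at the other end of the allene, and is handed to O1. Around these changes the multiple bonds are redrawn. C6-C3 drops to a single bond. C3-C7 goes from a double bond to the triple bond of the alkyne. C8-O1 drops to a single bond and becomes the link to the hydroxyl group of the acid. At the saddle point the reacting atoms C6, C8, O1, H7, C7 and C3 form a ring of six atoms.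

How high is the climb to that ring, and how does the number move when the same structures are handed to another level? A convention comes before any energy: barriers are counted from the separated molecules; unless something else is named they are given in electronic energy, in the gas phase, at B3LYP-D3(BJ)/def2-SVP.

With the geometry's own level the calculation finds a barrier of 42.3 kcal/mol in electronic energy above the separated molecules at B3LYP-D3(BJ)/def2-SVP in the gas phase.

What do the two single-point levels say of the same step? Next in line stands a barrier of 46.1 kcal/mol in electronic energy above the separated molecules at M06-2X/def2-TZVP//B3LYP-D3(BJ)/def2-SVP in the gas phase. Set against the starting value, in electronic energy in the gas phase, the change from B3LYP-D3(BJ)/def2-SVP to M06-2X/def2-TZVP//B3LYP-D3(BJ)/def2-SVP raises the barrier, counted from the separated molecules, by 3.8 kcal/mol.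

The remaining level returns a barrier of 47.0 kcal/mol in electronic energy above the separated molecules at ωB97M-V/def2-TZVP//B3LYP-D3(BJ)/def2-SVP in the gas phase. Here, in electronic energy in the gas phase, the change from B3LYP-D3(BJ)/def2-SVP to ωB97M-V/def2-TZVP//B3LYP-D3(BJ)/def2-SVP raises the barrier, counted from the separated molecules, by 4.7 kcal/mol.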